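Two bonds have to break in `C[C@:7]12[N:5]=[N:6][C@H:3]([N:1]=[N:11]1)[C:8](C)=[C:10]2CO>>C[c:7]1[n:5][n:6][cH:3][c:8](C)[c:10]1CO.[N:1]#[N:11]`, C7-N11 and N1-C3, and no bond between separate atoms has to be made. As drawn, from left to right, this step is a retro-Diels-Alder loss of dinitrogen from the bicyclic adduct of an azine and an alkyne. The reactant `C[C:8]1=[C:10](CO)[C@:7]2(C)[N:11]=[N:1][C@H:3]1[N:6]=[N:5]2` is a bicycle with C7 and C3 as bridgeheads, joined by three two-atom bridges, each drawn with a double bond: N5 and N6, N1 and N11, C8 and C10. C7 carries a methyl group, C3 a hydrogen, C8 a methyl group and C10 a hydroxymethyl group. Both breaking bonds belong to the bridge of N1 and N11, so that bridge leaves as one piece: N11-N1, drawn double, becomes the triple bond of dinitrogen, `N#N`. Left behind is `C[c:8]1[cH:3][n:6][n:5][c:7](C)[c:10]1CO`, and what is new in it is the aromaticity of the six-membered ring of C7, N5, N6, C3, C8 and C10. C7-N5, C7-C10, C3-N6 and C3-C8, single in the reactant, gain double-bond character in that ring, while N6-N5 and C10-C8 give up part of theirs. C7 now has two ring neighbours and its methyl group, C3 two ring neighbours and its hydrogen.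

Electronic energies in the gas phase, barriers from the reactant at its lowest located minimum; both levels on geometries from B3LYP-D3(BJ)/def2-SVP. -0.5 kcal/mol: by so much this step's barrier moves from B3LYP-D3(BJ)/def2-SVP, 3.1 kcal/mol, to B3LYP-D3(BJ)/def2-TZVP, 2.6 kcal/mol. Computed alike, 54 steps of its class show a median move of -0.5 kcal/mol; eight of ten are found in the span from -0.6 kcal/mol to -0.4 kcal/mol: this step lies inside that span. What carries over to a next step computed alike is the barrier at B3LYP-D3(BJ)/def2-SVP plus the class's median, with an allowance of 0.1 kcal/mol, as an estimate of the barrier at B3LYP-D3(BJ)/def2-TZVP: no fewer than eight of ten counted steps lay within the allowance. Before anything is added, this step's two barriers stand 0.5 kcal/mol apart; the sum comes to 2.6 kcal/mol with the median, 0.0 kcal/mol away: within the allowance. The 54 steps counted include this step.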